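`CC(=O)OC[C@:2]1(C(F)(F)F)[CH2:7][C:1](=O)[O:4]1>>CC(=O)OC[C:2](C(F)(F)F)=[O:4].O=[C:1]=[CH2:7]`

`O=C(C(F)(F)F)[C@:2]1(C(F)(F)F)[CH2:7][C:1](=O)[O:4]1>>O=[C:1]=[CH2:7].O=C(C(F)(F)F)[C:2](C(F)(F)F)=[O:4]`

Taken from left to right as drawn, each of the two reactions is a [2+2] cycloreversion of a beta-lactone to a ketene and a carbonyl compound.

Both the acetoxymethyl member and the trifluoroacetyl member have one molecule on the left-hand side, with a four-membered ring, and two molecules on the right-hand side, one of them the same ketene. The ring runs from C2 through C7 and C1 to O4 and back to C2: C7 is a methylene carbon, C1 a carbonyl carbon, and C2 carries a trifluoromethyl group. On the right-hand side, ketene holds C1 and C7, and the carbonyl compound holds C2 and O4. Two ring bonds are gone there, C7-C2 and O4-C1. C7-C1 and C2-O4, single bonds on the left-hand side, are double bonds on the right-hand side. C2 is a stereocentre on the left-hand side and a carbonyl carbon on the right-hand side.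

The one changed group stands on C2, an atom whose bonds change, on each side of both reactions. In the acetoxymethyl member, a methylene carbon is bonded to C2 and carries the oxygen of an ester group, whose own carbonyl lies further off. In the trifluoroacetyl member, a carbonyl carbon is bonded to C2 and carries a second trifluoromethyl group. On the right-hand side of that member, this carbonyl carbon is bonded to the carbonyl carbon C2.

A difference of 1.0 kcal/mol or less is too close to call; above that, the lower reaction energy is the more negative or less positive one; both reaction energies are defined alike: the difference between the separate, relaxed molecules of the two sides, with the left-hand side subtracted; reactants and products keep the structures optimised at B3LYP-D3(BJ)/def2-SVP, where their harmonic frequencies are computed as well; neither the level nor the medium changes: each number is a reaction energy at B3LYP-D3(BJ)/def2-SVP in the gas phase; in the free energies the temperature is 298.15 K and each molecule is an ideal gas at 1 atm; where one molecule becomes two, vibration is traded for the free motion of a further molecule, and the entropy so gained puts the reaction energy in free energy below the electronic one.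

The acetoxymethyl member has a reaction energy of 36.4 kcal/mol in electronic energy, the trifluoroacetyl member one of 37.5 kcal/mol; the two differ by 1.1 kcal/mol, with the acetoxymethyl member the lower.

The reaction energies in free energy are 18.5 kcal/mol (the acetoxymethyl member) and 19.8 kcal/mol (the trifluoroacetyl member): a difference of 1.3 kcal/mol, and the acetoxymethyl member lies lower.

The trifluoroacetyl member's reaction energy less the acetoxymethyl member's equals the energy of an exchange on paper, in which the trifluoroacetyl member's reaction runs forwards and the acetoxymethyl member's backwards.

From electronic energy to free energy, -17.9 kcal/mol is the shift of the acetoxymethyl member's reaction energy and -17.7 kcal/mol that of the trifluoroacetyl member's; the difference between the two changes by 0.2 kcal/mol, from +1.1 kcal/mol to +1.3 kcal/mol.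

The count for this class covers 170 pairs built from 138 reactions: signs aside, the median is 17.6 kcal/mol for a reaction energy's shift and 0.6 kcal/mol for a difference's change, and 1.1 kcal/mol bounds the change in eight pairs out of ten; ranking is possible in electronic energy for 136 pairs: in free energy the ranking comes out the same in 124, opposite in none, too close to call in 12; this pair is one of the pairs counted for the class.

For one more pair from the class, take the difference as it stands in electronic energy and use that value in free energy: eight pairs out of ten stay within 1.1 kcal/mol; the lower member stays the lower in 124 of 136 pairs that can be ranked; one reaction energy alone shifts by 17.6 kcal/mol in the median, at least double the 0.6 kcal/mol of a difference; whether the harmonic treatment is right in itself, these counts do not say.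

In this pair the difference changes by 0.2 kcal/mol, within the rule's 1.1 kcal/mol; the ranking is the same both times: the acetoxymethyl member lies lower in electronic energy and in free energy.

How often such an estimate holds was counted on some computed cases of the class; for further cases it may hold less often.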